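How much does the barrier of this step depend on the level of theory, if the structures stay the same?

Let us begin with the ring of atoms in which the bonds change, and for that we need the reaction as drawn: `COC(=O)[C:6]1=[CH:8]C[CH:3]=[CH:9]1.FC(F)C[CH:5]=[O:4]>>COC(=O)[C:6]1=[CH:9][C@@H:3]2C[C@H:8]1[O:4][C@H:5]2CC(F)F`. At the saddle point the reacting atoms C3, C5, O4, C8, C6 and C9 form a ring of six atoms, and the transition state is exo. As drawn, from left to right, this step is a hetero-Diels-Alder reaction of a diene with a heterodienophile.

Look at the left side. The five-membered carbon ring carries the ester group on C6, and its two double bonds, C6-C8 and C3-C9, are joined through C9-C6. A methylene group closes the ring between C8 and C3. The partner is an aldehyde, with its carbon C5 doubly bonded to O4 and a chain that ends in two fluorine atoms. Two bonds form: C3-C5 and C8-O4. C3-C9 drops to a single bond, C6-C8 drops to a single bond, C5-O4 drops to a single bond, and C9-C6 rises to a double bond. In the product C3 and C8 are linked by three bridges: the methylene group, C5 with O4, and C6 with C9.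

The saddle point and the minima on both sides were optimised at B3LYP-D3(BJ)/def2-SVP. Each further level in this answer is a single point on those same structures. So some things are open. Which way does each level shift the barrier, and by how much? How high is the barrier at each level? What does the reaction energy come to at each one?

Before any number, a word on convention: energies are given in electronic energy at B3LYP-D3(BJ)/def2-SVP in the gas phase and a barrier is counted from the separated molecules, unless something else is named.

Take the basis sets first: going from B3LYP-D3(BJ)/def2-SVP to B3LYP-D3(BJ)/6-31G(d)//B3LYP-D3(BJ)/def2-SVP, in electronic energy in the gas phase, lowers the barrier, counted from the separated molecules, by 1.4 kcal/mol. Next in that line, going from B3LYP-D3(BJ)/def2-SVP to B3LYP-D3(BJ)/def2-TZVP//B3LYP-D3(BJ)/def2-SVP, in electronic energy in the gas phase, raises the barrier, counted from the separated molecules, by 3.1 kcal/mol. Two levels with other functionals remain. For the one, going from B3LYP-D3(BJ)/def2-SVP to M06-2X/6-31G(d)//B3LYP-D3(BJ)/def2-SVP, in electronic energy in the gas phase, moves the barrier, counted from the separated molecules, by 0.7 kcal/mol: the two values count as about the same. For the other, going from B3LYP-D3(BJ)/def2-SVP to ωB97X-D/def2-SVP//B3LYP-D3(BJ)/def2-SVP, in electronic energy in the gas phase, raises the barrier, counted from the separated molecules, by 2.7 kcal/mol.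

With the shifts in hand, we come to the barriers themselves: level after level on the same structures (the saddle point and the minima on both sides, from B3LYP-D3(BJ)/def2-SVP), the barrier in electronic energy above the separated molecules in the gas phase reads 16.1 kcal/mol at B3LYP-D3(BJ)/def2-SVP, 14.7 kcal/mol at B3LYP-D3(BJ)/6-31G(d), 19.2 kcal/mol at B3LYP-D3(BJ)/def2-TZVP, 16.8 kcal/mol at M06-2X/6-31G(d) and 18.8 kcal/mol at ωB97X-D/def2-SVP.

Now the other end of the path, the product against the starting molecules, in the same order of levels. At the geometry's own level the step has a reaction energy of -12.1 kcal/mol at B3LYP-D3(BJ)/def2-SVP in the gas phase, in electronic energy, between the separate, relaxed molecules of the two sides. The two basis sets bring a reaction energy of -13.2 kcal/mol at B3LYP-D3(BJ)/6-31G(d)//B3LYP-D3(BJ)/def2-SVP in the gas phase, in electronic energy, between the separate, relaxed molecules of the two sides and a reaction energy of -6.1 kcal/mol at B3LYP-D3(BJ)/def2-TZVP//B3LYP-D3(BJ)/def2-SVP in the gas phase, in electronic energy, between the separate, relaxed molecules of the two sides. The remaining two levels give a reaction energy of -18.6 kcal/mol at M06-2X/6-31G(d)//B3LYP-D3(BJ)/def2-SVP in the gas phase, in electronic energy, between the separate, relaxed molecules of the two sides and a reaction energy of -16.8 kcal/mol at ωB97X-D/def2-SVP//B3LYP-D3(BJ)/def2-SVP in the gas phase, in electronic energy, between the separate, relaxed molecules of the two sides. Outside that comparison, ωB97M-V/def2-TZVP, which benchmarks usually find more accurate, gives this step a barrier of 19.2 kcal/mol and a reaction energy of -14.2 kcal/mol on the same geometries.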